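Before anything happens, look at what sits on the reacting atoms in the step as drawn: `C[C:1]#[C:9][C:5]1([O:3][S:4]C)CCC1>>C[C:1](=[C:9]=[C:5]1CCC1)[S@:4](C)=[O:3]`. The step drawn here, read from left to right, is a [2,3]-sigmatropic rearrangement of a propargylic sulfenate to an allenyl sulfoxide.

On the left is an alkyne with a methyl group on C1. The other alkyne carbon, C9, is joined to C5, a carbon of a cyclobutane ring. C5 also carries O3, and O3 is bonded to S4, a sulfur that holds one methyl group. On the right is an allene, with C1, C9 and C5 in a row, and C5 is the ring end of that row. C1 bears the methyl group and S4. S4 is a sulfoxide sulfur with three partners: O3, its methyl group and C1, and the drawing gives it a fixed handedness. The new bond on the product side is C1-S4, which joins sulfur to the methyl-bearing end of the old triple bond. C5-O3 is gone, and C5 holds no oxygen on this side. C9-C5 rises to a double bond, O3-S4 rises to a double bond, and C1-C9, a triple bond on the left, is a double bond on the right.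

Both levels are run on one set of geometries, from B3LYP-D3(BJ)/def2-SVP; each reaction energy is taken between the reactant and the product, each at its lowest located minimum; the comparison is of electronic energies in the gas phase. From M06-2X/def2-TZVP to ωB97M-V/def2-TZVP this step's reaction energy goes from 5.2 kcal/mol to 2.9 kcal/mol; the shift is -2.3 kcal/mol. For this class (138 counted steps), shifts run from -3.4 kcal/mol to -1.9 kcal/mol in eight cases of ten, with a median of -2.6 kcal/mol; this step is among those counted and lies inside that span. For a further step in this class, the reaction energy at ωB97M-V/def2-TZVP is estimated as the one at M06-2X/def2-TZVP less 2.6 kcal/mol; 0.8 kcal/mol is the margin (how far that span reaches from its median); it is the shift's spread that the margin measures: how near either level comes to the true value is another matter. Applied to this step, the rule turns 5.2 kcal/mol into 2.6 kcal/mol (less 2.6 kcal/mol); the calculation at ωB97M-V/def2-TZVP has 2.9 kcal/mol, 0.3 kcal/mol away, inside the margin; without the median shift the two values lie 2.3 kcal/mol apart. By experiment this kind of rearrangement runs downhill, even where a calculation makes it uphill: in solution, propargylic sulfenates as a rule turn wholly into the allenyl sulfoxides.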